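The bonds at stake are those of the step `O=[C:7]=[CH:2]Br.FC(F)C[CH:1]=[O:6]>>O=[C:7]1[C@@H:2](Br)[C@H:1](CC(F)F)[O:6]1`: C2-C1 and C7-O6 form, C2-C7 drops to a single bond, and C1-O6 drops to a single bond. Every other bond stays as drawn, and no atom leaves. One partner, `O=[C:7]=[CH:2]Br`, is a ketene. Its carbon C7 stands between two double bonds, one to an unlabelled oxygen and one to C2, and carries no further group. C2 bears bromine and one hydrogen. The other partner, `[O:6]=[CH:1]CC(F)F`, is an aldehyde: C1 carries one hydrogen and is doubly bonded to O6, and its third neighbour is a methylene group, which is bonded to a carbon with two fluorines and one hydrogen.

Counting neighbours shows what the step has to do. C7 has two at the start and three in the product, C2 goes from three to four, C1 goes from three to four, and O6 goes from one to two. Each of the four atoms thus gains one neighbour. The electrons balance as well: two double bonds give up one pair each, two new single bonds take up those pairs, and neither side bears a formal charge as drawn. The new bonds tie the partners at two points, so a ring closes. The product `O=[C:7]1[O:6][C@@H:1](CC(F)F)[C@@H:2]1Br` is a four-membered lactone, whose ring runs from C7 to C2, on to C1, on to O6 and back to C7. C7 keeps its unlabelled oxygen outside the ring, C2 keeps its bromine and hydrogen, and C1 keeps its hydrogen and the fluorinated chain. Neither partner has a stereocentre as drawn, whereas C2 and C1 are both stereocentres in the product.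

Each number in a solvent rests on single points at the gas-phase geometries, in electronic energy at B3LYP-D3(BJ)/def2-SVP, and is set against the gas phase; the barrier is counted from the complex of the two partners; up to 0.5 kcal/mol counts as about the same. For the step as drawn, the calculation finds a barrier of 19.0 kcal/mol in the gas phase. The conductor-like model lowers the barrier by 1.8 kcal/mol in acetonitrile and lowers it by 0.8 kcal/mol in toluene. SMD lowers the barrier by 2.7 kcal/mol in acetonitrile and lowers it by 1.1 kcal/mol in toluene. The two continuum models part most for acetonitrile: SMD gives a barrier 0.9 kcal/mol lower than the conductor-like model. The bromine on C2 and the two fluorines of the chain stand outside the four bonds that change. Charges are IAO charges. The labelled atoms are C7, the carbonyl carbon of the ketene, C2, its bromine-bearing carbon, and C1 and O6, the carbon and oxygen of the aldehyde group; at them C2-C1 and C7-O6 form, while C2-C7 and C1-O6 each drop to a single bond. Signs aside, the labelled atoms bear about as much charge at the transition state as at the reactant end of the path. In every 100 steps computed alike whose labelled atoms bear about as much charge, signs aside, at the transition state, acetonitrile in the conductor-like model lowers the barrier in 51, raises it in 16 and leaves it about the same in 33: this step belongs to the 51 with the lower barrier; in SMD acetonitrile lowers this step's barrier.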